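Student: In `C[NH:7][C@@H:8](N)[NH:1][C:3]#N>>[H]/[N:1]=[CH:8]/N.C[NH:7][C:3]#N`, how does the cyano group get from one nitrogen to the other, and what does the trip cost?

Tutor: Start with what the drawing shows. The reactant `C[NH:7][C@@H:8](N)[NH:1][C:3]#N` has one central carbon, C8, which carries a hydrogen and three nitrogen substituents. One is a free amino group, which stays where it is. The second is N7, which also bears a methyl group and a hydrogen. The third is N1, which bears a hydrogen and the cyano carbon C3. On the product side there are two molecules: `[H]/[N:1]=[CH:8]/N`, which keeps C8, N1 and the amino group, and `C[NH:7][C:3]#N`, in which N7 holds both its methyl group and the cyano group.

Now list the bonds. N7-C3 forms. N1-C3 breaks. C8-N7 breaks. C8-N1 rises to a double bond. The four atoms N7, C3, N1 and C8 are linked one to the next, and at the transition state the reacting atoms form a ring of four atoms.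

That leaves several open questions. How many stages does the path have? Where on it does the transition state lie? How do the new bond and the bond it replaces on C3 compare there? And how high is the climb?

Two conventions before any number appears: bond orders are Wiberg bond orders in the IAO basis and charges are IAO charges, and energies are given in electronic energy at B3LYP-D3(BJ)/def2-SVP in the gas phase, unless something else is named, and a barrier is counted from the minimum at the reactant end of the path.

We walk from the reactant end, and the thing to look at is the distance between N7 and the cyano carbon, beside the two bonds that are still as drawn. 1% into the stretch of the path in which the bonds change, the electronic energy at B3LYP-D3(BJ)/def2-SVP in the gas phase stands at 18.1 kcal/mol above the minimum at the reactant end of the path; N7-C3 is 2.18 Å long (bond order 0.08), N1-C3 is 1.36 Å long (1.16), C8-N7 is 1.46 Å long (0.98).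

As for the form of the route, the path has a single stage. On the location of the top, the transition state lies at 52% of the stretch of the path in which the bonds change, and judged by how far the bond changes have come, the transition state is central. For the two bonds that C3 exchanges, at the transition state, N7-C3 is further along than N1-C3.

Beyond the top, look at the same three contacts again, this time asking what still holds the two fragments to each other. 76% into the stretch of the path in which the bonds change, the electronic energy at B3LYP-D3(BJ)/def2-SVP in the gas phase stands at 45.9 kcal/mol above the minimum at the reactant end of the path; N7-C3 is 1.42 Å long (bond order 1.01), N1-C3 is 1.91 Å long (0.31), C8-N7 is 2.33 Å long (0.08).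

What remains is the cost. For the whole climb the calculation finds a barrier of 57.5 kcal/mol in electronic energy above the minimum at the reactant end of the path at B3LYP-D3(BJ)/def2-SVP in the gas phase. A single-point energy on the same geometries yields a barrier of 62.0 kcal/mol in electronic energy above the minimum at the reactant end of the path at ωB97M-V/def2-TZVP//B3LYP-D3(BJ)/def2-SVP in the gas phase.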